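Notes on `COc1ccc([C:8]2=[CH:6][C@H:7](C)[S:9](=O)(=O)[CH2:4]2)cc1>>COc1ccc([C:8](/[CH:6]=[CH:7]\C)=[CH2:4])cc1.O=[S:9]=O`: C8 carries a para-methoxyphenyl group and sits in a five-membered ring, joined by the ring double bond to C6, which bears one hydrogen. Next along is C7, a stereocentre holding a methyl group, one hydrogen, C6 and the sulfur S9. S9 is a sulfonyl sulfur with two oxygens on it, bonded to C7 on one side and to C4 on the other. C4 is a methylene carbon, and its bond to C8 closes the ring.

As drawn, from left to right, this step is a cheletropic loss of sulfur dioxide from a 3-sulfolene to a diene.

Start with the sulfur: C7-S9 breaks and C4-S9 breaks. The ring opens at those two bonds, and S9 leaves with its two oxygens as `O=S=O`. On the carbon side, the double bond has to shift. C6-C8 drops to a single bond. C7-C6 rises to a double bond. C8-C4 rises to a double bond. What's new in the open-chain diene `[CH2:4]=[C:8](/[CH:6]=[CH:7]\C)c1ccc(OC)cc1`: C4 is a terminal methylene, double-bonded to C8, which bears the aryl group and links the two double bonds. C7 is no longer a stereocentre; it is a vinylic carbon with its methyl group and one hydrogen. As drawn, that methyl group and C8 stand cis across the C7-C6 double bond.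

Counted from the reactant at its lowest located minimum: electronic energies, gas phase, geometries from B3LYP-D3(BJ)/def2-SVP throughout.

The barrier of this step: 24.0 kcal/mol at B3LYP-D3(BJ)/def2-SVP; 38.6 kcal/mol at ωB97M-V/def2-TZVP; the move, +14.6 kcal/mol.

The class's own record, 488 steps computed alike: a median move of +14.2 kcal/mol, eight of ten from +13.1 kcal/mol to +15.4 kcal/mol: this step lies inside that span.

What carries over to a next step computed alike is the barrier at B3LYP-D3(BJ)/def2-SVP plus the class's median, with an allowance of 1.2 kcal/mol, as an estimate of the barrier at ωB97M-V/def2-TZVP: it held in eight of ten or more of these steps.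

This step's own barriers, 24.0 kcal/mol at B3LYP-D3(BJ)/def2-SVP and 38.6 kcal/mol at ωB97M-V/def2-TZVP, differ by 14.6 kcal/mol; the class's median added gives a sum of 38.2 kcal/mol, 0.4 kcal/mol away: within the allowance.

The 488 steps counted include this step.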